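The reaction is `[H]/N=[CH:6]/[O:2]O.N=[CH2:5]>>[H]/N=[CH:5]\[CH:6]=N\[H].O[OH:2]`. In the reactant `[H]/N=[CH:6]/[O:2]O` the carbon C6 is doubly bonded to an imine nitrogen, bears one hydrogen, and is singly bonded to O2, the inner oxygen of a hydroperoxy group. In the reactant `N=[CH2:5]` the carbon C5 is likewise an imine carbon and bears two hydrogens, one of which is H5. The products are `[H]/N=[CH:5]\[CH:6]=N\[H]`, in which the two imine carbons are joined, and `O[OH:2]`. Setting the two sides next to each other gives four changes. C6-C5 forms and O2-H5 forms. C5-H5 breaks and C6-O2 breaks. The four reacting atoms C6, O2, H5 and C5 make up a ring of four atoms at the transition state.

What would one expect from the drawings alone? The forecaster reasoned that O2 could depart with the bonding electrons as a hydroperoxide fragment. It reasoned that the positive charge left on C6 would be supported by the neighbouring imine nitrogen, so that this part of the exchange should be the easier one. The forecaster therefore expected C6-O2 to be stretched well beyond a normal single bond at the transition state, and it expected the new carbon-carbon contact to remain long. By bond order, C6-O2 was expected to be further along than C6-C5. For the height of the barrier the forecaster argued that H5 would have to leave as a proton from a carbon that should have no acidity. It also argued that C5 would be a poor nucleophile, being in the forecaster's view an electrophilic carbon itself. The forecaster thought that overlap for the migrating hydrogen would be poor in a ring of four. The forecaster judged that products roughly level with the reactants should keep the barrier from being extreme.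

The geometry of the saddle point comes next. The calculation gives lengths of 2.09 Å for C6-C5 and 1.15 Å for O2-H5 and 1.50 Å for C5-H5 and 1.65 Å for C6-O2 at the transition state. On the carbon-carbon distance: the forecast of 2.15 Å for C6-C5 was 0.06 Å too long, which counts as a hit. On the carbon-oxygen distance: the forecast of 1.95 Å for C6-O2 was 0.30 Å too long.

Lengths of different kinds of bond are awkward to set against each other, and bond orders serve here; by bond order is meant the Wiberg bond order in the IAO basis, by charge the IAO charge, at B3LYP-D3(BJ)/def2-SVP on the data set's geometries. For the two bonds of C6 the calculation gives a bond order of 0.37 for C6-C5 at the transition state and a bond order of 0.64 for C6-O2. Expressed as shares of each bond's change between reactant and product: C6-C5 has made 36% of its change in bond order, and C6-O2 has made 43% of its change in bond order. On these two bonds: the blind forecast that C6-O2 would be further along than C6-C5 at the transition state has the numbers leaning in its favour: they put C6-O2 ahead, though not by enough on every measure for a firm call. How do the two bonds of the hydrogen stand? The calculation finds that C5-H5 has made 68% of its change in bond order at the transition state, and that O2-H5 has made 54% of its change in bond order. Among the pairs that the calculation does separate firmly, at the transition state, C6-C5 is less advanced than C5-H5, and at the transition state, C6-O2 is less advanced than C5-H5. Over the whole ring, on average the four forming and breaking bonds stand at 50% of their change in bond order at the transition state, and this is a central transition state. Where does the charge sit in the ring? The calculation places H5 with a charge of 0.32 e at the transition state between C5 with a charge of -0.20 e and O2 with a charge of -0.20 e.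

There remains the question of how high the saddle point lies. As to convention, barriers are counted from the separate reactants, each as the data set optimised it on its own; unless something else is named they are given in electronic energy, in the gas phase, at B3LYP-D3/TZVP. Bond orders and charges are ours, at B3LYP-D3(BJ)/def2-SVP on the geometries of the RGD1 data set; the energies are that set's own, at B3LYP-D3/TZVP; the set assigned the saddle point to this reaction with a trained classifier, and it reports no path followed from it at a DFT level. The calculation gives a barrier of 76.6 kcal/mol in electronic energy at B3LYP-D3/TZVP in the gas phase (above the separate reactants, each as the data set optimised it on its own). On this height: the blind forecast of 49.0 kcal/mol for the barrier in electronic energy at B3LYP-D3/TZVP in the gas phase (above the separate reactants, each as the data set optimised it on its own) was 27.6 kcal/mol too low. For the balance of the two sides the calculation gives a reaction energy in electronic energy at B3LYP-D3/TZVP in the gas phase (between the molecules of the two sides, each as the data set optimised it on its own) that comes to 1.8 kcal/mol. For the back reaction, in which hydrogen peroxide and the diimine are the reactants, the calculation gives a reverse barrier of 74.8 kcal/mol in electronic energy at B3LYP-D3/TZVP in the gas phase (above the separate products, each as the data set optimised it on its own).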